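Which bonds change when this isocyanide meets this chlorinated tetrazine?

Let us take it slowly and start from the drawing: `FC(F)(F)[N+:5]#[C-:8].Cl[c:1]1[n:11][n:9][c:7](Cl)[n:10][n:3]1>>FC(F)(F)/[N:5]=[C:8]1\[C@@:1]2(Cl)[N:11]=[N:9][C@:7]1(Cl)[N:10]=[N:3]2`. On the left, the isocyanide has a terminal carbon, C8, with a formal negative charge, and it is bound only to N5, which has a formal positive charge. N5 in turn carries the trifluoromethyl group. The tetrazine is a six-membered ring of two carbons and four nitrogens. Its two carbons, C1 and C7, each carry a chlorine. C1 has N3 and N11 as ring neighbours, and C7 has N9 and N10. N11 is bonded to N9, and N3 to N10, so the ring holds two nitrogen-nitrogen links.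

Now the right side. C8 is bonded to C1 and to C7, and N5 stays on C8 with its trifluoromethyl group. So C8-C1 and C8-C7 are the two bonds that form, and both chlorines stay where they were. C8 becomes the one-carbon bridge between C1 and C7. In the drawn product N3-N10 and N9-N11 rise to double bonds, N5-C8 drops from a triple to a double bond, and C1-N3, C1-N11, N10-C7 and C7-N9 drop to single bonds.

As drawn, from left to right, this step is a [4+1] cycloaddition of an isocyanide to a 1,2,4,5-tetrazine.

Before we follow the path, one convention: what follows is electronic energy at B3LYP-D3(BJ)/def2-SVP in the gas phase, with each barrier counted from the complex of the two partners, wherever nothing else is named. For the bonds, the charges are IAO charges and the bond orders are of Wiberg's kind, in the IAO basis.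

Keep your eye on C8 and its distances to the two ring carbons. 1% into the stretch of the path in which the bonds change, the electronic energy at B3LYP-D3(BJ)/def2-SVP in the gas phase stands at 7.4 kcal/mol above the complex of the two partners; C8-C1 is 2.57 Å long (bond order 0.05), C8-C7 is 2.59 Å long (0.05).

Where does the transition state lie on this stretch? 41% of the stretch of the path in which the bonds change lies before the transition state. At that saddle point the calculation gives a 20.1 kcal/mol barrier above the complex of the two partners, in electronic energy at B3LYP-D3(BJ)/def2-SVP in the gas phase. Beside it stands a 22.4 kcal/mol barrier above the complex of the two partners, in electronic energy at ωB97M-V/def2-TZVP//B3LYP-D3(BJ)/def2-SVP in the gas phase.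

Is that transition state early or late? Early or late is judged here by the bond orders: on average the two forming bonds have come 43% of their way at the transition state (early under 40%, late over 60%), which makes it central; the place on the way, in per cent of the stretch, is a second measure.

Do C8-C1 and C8-C7 change one after the other or together? Along the path C8-C7 and C8-C1 change together. The path runs in one stage.

Look again at C8-C1 and C8-C7. 50% into the stretch of the path in which the bonds change, the electronic energy at B3LYP-D3(BJ)/def2-SVP in the gas phase stands at 17.6 kcal/mol above the complex of the two partners; C8-C1 is 1.88 Å long (bond order 0.56), C8-C7 is 1.85 Å long (0.58).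

From the point at 50% of that stretch the energy has 21.2 kcal/mol yet to fall to the minimum at the product end of the path. Across the step there is a reaction energy that comes to -3.6 kcal/mol between the minima at the two ends of the path, in electronic energy at B3LYP-D3(BJ)/def2-SVP in the gas phase.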